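Notes to self on the fragmentation `C[N:3]1[C:2](=O)N[N:5](C)[CH:1]1O>>C/[N:3]=[CH:1]\O.C[N:5]1N[C:2]1=O`. Start with what the drawing shows. The reactant `C[N:5]1N[C:2](=O)[N:3](C)[CH:1]1O` is a ring of five atoms. C1 bears the hydroxyl group and one hydrogen, and it sits between two ring nitrogens, N3 and N5, each carrying a methyl group. C2 is the carbonyl carbon; its ring neighbours are N3 and the nitrogen that bears a hydrogen, and that nitrogen is in turn joined to N5. On the product side there are two molecules: the open-chain `C/[N:3]=[CH:1]\O`, which keeps C1, N3 and the hydroxyl group, and `C[N:5]1N[C:2]1=O`, a ring of three atoms that keeps C2, N5 and the nitrogen with the hydrogen.

Bookkeeping on the bonds. N5-C2 forms. N3-C2 breaks. C1-N5 breaks. C1-N3 rises to a double bond. At the transition state the reacting atoms C1, N3, C2 and N5 form a ring of four atoms.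

What would one expect from the structures alone? The forecaster reasoned that the lone pairs on the hydroxyl oxygen and on N3 could support C1 while N5 leaves it. It thought that the freed N5 would then act as a nucleophile toward C2. So the forecaster expected C1-N5 to go first, and it expected the closure of N5-C2 to come afterwards. The forecaster pictured one transition state but a path in two distinguishable stages. The forecaster argued that the products should be costly, since an amide linkage would be given up and a small ring of two nitrogens and a carbonyl carbon would be made. On that argument it expected a late transition state. For the barrier it guessed a definite value for an uncatalysed thermal fragmentation.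

Now along the path. Conventions, said once: what follows is electronic energy at B3LYP-D3(BJ)/def2-SVP in the gas phase wherever nothing else is named, with each barrier counted from the minimum at the reactant end of the path; and bond orders are Wiberg bond orders in the IAO basis.

Look at the three changing bonds where the stretch opens: at 1% of the stretch of the path in which the bonds change the electronic energy at B3LYP-D3(BJ)/def2-SVP in the gas phase is 45.4 kcal/mol above the minimum at the reactant end of the path, with N5-C2 at 2.14 Å (bond order 0.04), N3-C2 at 1.39 Å (1.10), C1-N5 at 1.63 Å (0.85).

Next thing to locate is the top. There at 54% of that stretch the energy is 81.7 kcal/mol, with N5-C2 at 1.88 Å (bond order 0.38), N3-C2 at 1.54 Å (0.79), C1-N5 at 2.43 Å (0.20). For the climb itself the calculation gives a barrier of 81.7 kcal/mol in electronic energy above the minimum at the reactant end of the path at B3LYP-D3(BJ)/def2-SVP in the gas phase, and the single point on the same geometry gives a barrier of 83.8 kcal/mol in electronic energy above the minimum at the reactant end of the path at ωB97M-V/def2-TZVP//B3LYP-D3(BJ)/def2-SVP in the gas phase. Against that number, the blind forecast of 50.0 kcal/mol for the barrier in electronic energy above the minimum at the reactant end of the path at B3LYP-D3(BJ)/def2-SVP in the gas phase lies 31.7 kcal/mol under the calculated value.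

Where does the top sit among the bond changes? The blind forecast that the transition state would be late does not hold: judged by how far the bond changes have come, the transition state is central.

How are the bonds spaced along the way? For the bond at C1, C1-N5 is half changed at 29% of the stretch of the path in which the bonds change; for the new bond, N5-C2 is half changed at 61% of that stretch. As for the amide bond, N3-C2 is half changed at 72% of that stretch. The sequence of the first pair: the blind forecast that C1-N5 would change before N5-C2 along the path holds: along the path N5-C2 lags behind C1-N5. Along the path C1-N5 changes before N3-C2.

Does that spacing split the path into parts? The blind forecast that the path would run in two stages does not hold: the path runs in one stage.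

Finally, check the same three bonds at the product end of the stretch, where the two fragments are to be looked for: at 99% of the stretch of the path in which the bonds change the electronic energy at B3LYP-D3(BJ)/def2-SVP in the gas phase is 61.1 kcal/mol above the minimum at the reactant end of the path, with N5-C2 at 1.39 Å (bond order 0.98), N3-C2 at 2.28 Å (0.12), C1-N5 at 2.87 Å (0.00).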